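Start where nothing has happened yet, with two separate molecules: `CN(C)C(=O)[CH:4]=[N+:1]=[N-:9]` and `C/[CH:7]=[CH:3]/C=O`. What can be read from them as drawn? In the diazo compound, C4 carries the dimethylamide carbonyl group and a hydrogen, and it is joined by a double bond to N1, which bears a formal positive charge. N1 is in turn joined by a double bond to the terminal N9, which bears the formal negative charge. In the enal, C7 carries the methyl group and C3 carries the aldehyde group, with a double bond between them.

Now the product, `CN(C)C(=O)[C@H:4]1[N:1]=[N:9][C@H:7](C)[C@H:3]1C=O`. It holds a ring of five atoms: C4, N1, N9, C7 and C3. Two bonds form, C4-C3 and N9-C7. C4-N1 drops to a single bond, and C3-C7 drops to a single bond. N1 and N9 remain joined by a double bond in the drawing, and both formal charges are gone.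

A drawing says what must change, and nothing about how. What has to be known? Where do the atoms of the two new bonds stand at the reactant end of the path, and what is the energy there? Where on the path does the transition state lie, and how high? Is there one stage or several? At what point does each new bond reach the middle of its change?

Two conventions come before any number. For the energies, barriers are counted from the complex of the two partners; unless something else is named they are given in electronic energy, in the gas phase, at B3LYP-D3(BJ)/def2-SVP. For the bonds, by bond order is meant the Wiberg bond order in the IAO basis.

Look then at the two pairs of atoms that are to be joined, at the reactant end: at 1% of the stretch of the path in which the bonds change the electronic energy at B3LYP-D3(BJ)/def2-SVP in the gas phase is 7.8 kcal/mol above the complex of the two partners, with C4-C3 at 2.75 Å (bond order 0.04), N9-C7 at 2.51 Å (0.07).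

The next thing to ask is the position of the summit. In the calculation, the transition state comes at 45% of the stretch of the path in which the bonds change. How is that position to be judged? Judged by how far the bond changes have come, the transition state is early. As for its height, the saddle point stands at a barrier of 19.3 kcal/mol in electronic energy above the complex of the two partners at B3LYP-D3(BJ)/def2-SVP in the gas phase. A sceptic asks for a second opinion on the same geometry, and the answer is a barrier of 21.4 kcal/mol in electronic energy above the complex of the two partners at ωB97M-V/def2-TZVP//B3LYP-D3(BJ)/def2-SVP in the gas phase.

Does anything interrupt the way across? The path runs in one stage.

What of each new bond on its own? For the carbon-nitrogen bond, N9-C7 reaches half of its change at 51% of the stretch of the path in which the bonds change. For the carbon-carbon bond, C4-C3 reaches half of its change at 58% of that stretch.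

Beyond the summit, the same two distances and their bond orders are again what to look at, now on the product side: at 75% of the stretch of the path in which the bonds change the electronic energy at B3LYP-D3(BJ)/def2-SVP in the gas phase is 8.1 kcal/mol above the complex of the two partners, with C4-C3 at 1.98 Å (bond order 0.67), N9-C7 at 1.74 Å (0.77).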